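A: The forecaster saw the drawn structures, the bonds that change, the level and the medium. It saw no number of the calculation.

B: What do the structures show by themselves?

A: The reactant is `[H]/N=[CH:4]\[CH:5](C)[CH:2](C)/[CH:8]=[N:3]/[H]`, and the two products are `C[CH:5]=[C:4]=N` and `C/[CH:2]=[CH:8]\[NH2:3]`. N3-H4 forms, H4-C4 breaks and C2-C5 breaks. The reacting atoms H4, C4, C5, C2, C8 and N3 make a ring of six at the transition state.

B: How did the reasoning toward a barrier go?

A: The forecaster reasoned that a hydrogen on an imine carbon is strongly held. It thought the imine nitrogen a fair taker of that hydrogen, and it thought that the enamine would give back only some stabilisation. The forecaster judged the cumulated product to be costly in energy, so it expected a barrier above that of an ordinary fragmentation of this kind. The forecaster thought the two methyl groups would take a little off again.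

B: And the geometry?

A: The forecaster expected the central carbon-carbon bond to be clearly stretched. It expected the hydrogen to stand between carbon and nitrogen. Its guess for the look of the saddle point was central.

B: Then the geometry as calculated.

A: The calculation gives 1.21 Å for N3-H4 and 1.47 Å for H4-C4 and 2.23 Å for C2-C5 at the transition state.

B: Lengths alone say little about how much bonding remains. What are the bond orders?

A: A word on their meaning: charges are IAO charges and bond orders are Wiberg bond orders in the IAO basis, at B3LYP-D3(BJ)/def2-SVP on the data set's geometries. Within the ring the calculation gives an N3-H4 bond order of 0.56 at the transition state, an H4-C4 bond order of 0.34 and a C2-C5 bond order of 0.41.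

B: How do the two breaking bonds compare?

A: By the calculation, the bond order of H4-C4 at the transition state, 0.34, is smaller than that of C2-C5, 0.41.

B: And the three bonds that stay?

A: The calculation gives a C5-C4 bond order of 1.37 at the transition state, a C8-C2 bond order of 1.42 and an N3-C8 bond order of 1.40.

B: How far has each changing bond come?

A: For the hydrogen transfer, N3-H4 has made 61% of its change in bond order, and H4-C4 has made 63% of its change in bond order. On these two the calculation finds that H4-C4 and N3-H4 are about equally far along at the transition state. For the carbon-carbon bond, C2-C5 has made 57% of its change in bond order at the transition state. As an average, the three forming and breaking bonds have made 60% of their change in bond order on average.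

B: Where does the charge sit?

A: The calculation puts 0.20 e on H4 and -0.43 e on N3.

B: Now the energies. Under what convention?

A: The convention is this: unless something else is named, an energy here is an electronic energy at B3LYP-D3/TZVP in the gas phase, and a barrier is counted from the reactant as the data set optimised it on its own. The energies are the RGD1 data set's own, at B3LYP-D3/TZVP; the set assigned the saddle point to this reaction with a trained classifier and reports no path followed from it at a DFT level; bond orders and charges are ours, at B3LYP-D3(BJ)/def2-SVP on the data set's geometries.

B: How high is the barrier?

A: The calculation gives a barrier of 66.7 kcal/mol in electronic energy at B3LYP-D3/TZVP in the gas phase (above the reactant as the data set optimised it on its own).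

B: And the two sides against each other?

A: The calculation gives a reaction energy of 24.6 kcal/mol in electronic energy at B3LYP-D3/TZVP in the gas phase (between the molecules of the two sides, each as the data set optimised it on its own). For the way back it gives a 42.1 kcal/mol reverse barrier in electronic energy at B3LYP-D3/TZVP in the gas phase (above the separate products, each as the data set optimised it on its own).

B: Take the guesses one by one. The barrier?

A: On the barrier, the blind forecast of 48.0 kcal/mol for the barrier in electronic energy at B3LYP-D3/TZVP in the gas phase (above the reactant as the data set optimised it on its own) came out 18.7 kcal/mol too low.

B: The breaking bond to hydrogen?

A: On that length, the blind forecast of 1.45 Å for H4-C4 at the transition state came out 0.02 Å too short, which counts as a hit.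

B: The central bond?

A: On that length, the forecast of 2.15 Å for C2-C5 came out 0.08 Å too short, which counts as a hit.

B: And the look of the saddle point?

A: On its position, the blind forecast that the transition state would be central does not hold: the saddle point is late.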